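Which bonds have to be made and broken in `C[C:9]1(C)[CH:6]=[C:2](Oc2ccccc2)[CH:1]=[CH:3][S:4]1>>C[C:9](C)=[CH:6]/[C:2](Oc1ccccc1)=[CH:1]\[CH:3]=[S:4]`, and what stands on each side of the arrow?

The one bond to break is S4-C9, and no bond has to be made.

As drawn, from left to right, this step is a six-electron ring opening of a 2H-thiopyran, in which the bond from sulfur to the saturated ring carbon breaks, to an open-chain thiocarbonyl compound with a cis middle double bond.

On the left stands a neutral six-membered ring of one sulfur atom and five carbon atoms. In this ring S4 is bonded to C3 and to C9. C9 carries two methyl groups and no hydrogen, which gives it four neighbours: S4, C6 and the two methyl carbons. C6 and C2 share one ring double bond, and C1 and C3 share the other. C2 bears a phenoxy group through its oxygen atom, while C6, C1 and C3 bear one hydrogen each.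

On the right stands a neutral open chain in which the six former ring atoms run in the order S4, C3, C1, C2, C6, C9. S4 is now a terminal atom with C3 as its only neighbour, and C9 has three neighbours: C6 and the two methyl carbons. S4-C3 rises to a double bond, which makes the thiocarbonyl group at one end of the chain. C9-C6 rises to a double bond at the other end, and C2-C1 rises to a double bond in the middle. C6-C2 drops to a single bond, and C1-C3 drops to a single bond.

Only the level of the energy changes: the geometries are those of B3LYP-D3(BJ)/def2-SVP; each reaction energy is taken between the reactant and the product, each at its lowest located minimum; the energies are electronic, in the gas phase.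

For this step the calculation gives a reaction energy of 15.5 kcal/mol at M06-2X/def2-TZVP and of 17.0 kcal/mol at ωB97M-V/def2-TZVP: the reaction energy shifts by +1.5 kcal/mol.

Over 290 counted steps of this class, the median shift is +1.4 kcal/mol and eight of ten fall between +0.8 kcal/mol and +1.7 kcal/mol; this step is among those counted and lies inside that span.

On a further step of the class, the estimate of the reaction energy at ωB97M-V/def2-TZVP is the value at M06-2X/def2-TZVP plus 1.4 kcal/mol, with a margin of 0.6 kcal/mol, as far as that span reaches from the median; the margin tells how well the one level can stand in for the other in this class, not how accurate either is.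

For this step the rule yields 15.5 kcal/mol plus 1.4 kcal/mol, that is 16.9 kcal/mol, against 17.0 kcal/mol at ωB97M-V/def2-TZVP, a gap of 0.1 kcal/mol, inside the margin.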